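What barrier, what lengths of the two forming bonds and what position of the transition state along the path belong to the step `Fc1cccc([C:1]#[N+:4][O-:6])c1.C[C:2]#[C:9]C(F)(F)F>>C[c:2]1[c:1](-c2cccc(F)c2)[n:4][o:6][c:9]1C(F)(F)F`? On seeing only the structures the forecaster thought that the nitrile oxide should act as a three-atom unit running from C1 through N4 to O6 and that the alkyne should supply C2 and C9 as the remaining ring atoms. As drawn, from left to right, this step is a 1,3-dipolar cycloaddition of a nitrile oxide to an alkyne. Partner A is `[O-:6][N+:4]#[C:1]c1cccc(F)c1`, which bears C1, N4 and O6, and partner B is `C[C:2]#[C:9]C(F)(F)F`, which bears C2 and C9. In partner A, C1 is triple-bonded to N4 and carries the aryl ring with its meta fluorine, while N4 bears a formal positive charge and O6 a formal negative one. In partner B, C2 is triple-bonded to C9, C2 carries the methyl group and C9 the trifluoromethyl group. Bonds C1-C2 and O6-C9 form, and the product is a five-membered ring of C1, C2, C9, O6 and N4.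

The forecaster reasoned that no bond would break outright and that the barrier would reflect the distortion needed to bend both partners toward each other. It reasoned that this cost should be offset by two strong new bonds, and it expected a strongly exothermic step with a transition state before the midpoint of the path. The forecaster argued that the trifluoromethyl group would withdraw electron density from the alkyne and make C2 the more electrophilic terminus. It mistook C1 for the more nucleophilic end of the unit, which in a nitrile oxide is the oxygen. The forecaster expected C1-C2 to be the shorter contact at the transition state, and it expected O6-C9 to be the longer one. The forecaster judged the polarization mismatch to be mild, and it expected a moderate barrier and an early transition state.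

The calculation locates a transition state with a single imaginary frequency of 421i cm-1, and the path has a single stage. At that point the reacting atoms form a ring of five atoms. Of the stretching of the two forming bonds in the imaginary mode, C1-C2 makes up 68%.

Now the carbon-carbon contact. The optimised structure has C1-C2 at 2.26 Å at the transition state. The forecast of 2.18 Å for C1-C2 is 0.08 Å shorter than the calculated value and counts as a hit. On the oxygen side, the geometry shows O6-C9 at 2.23 Å, and the forecast of 2.42 Å for O6-C9 is 0.19 Å longer than the calculated value. The finished ring has C1-C2 at 1.45 Å at the product end of the path and O6-C9 at 1.34 Å.

How far have the bonds come at the saddle point? The bond orders are of Wiberg's kind, in the IAO basis, at B3LYP-D3(BJ)/def2-SVP. The two forming contacts carry a C1-C2 bond order of 0.25 at the transition state and an O6-C9 bond order of 0.22. The bonds inherited from the partners stand at an N4-O6 bond order of 1.42, a C1-N4 bond order of 2.10 and a C2-C9 bond order of 2.51. C1-C2 stands at 21% of its change in bond order, and O6-C9 stands at 19% of its change in bond order. The two forming bonds have made 20% of their change in bond order on average, and at the transition state, C1-C2 and O6-C9 are about equally far along. The blind forecast that the transition state would be early holds: the transition state is early.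

The frontier orbitals of the two partners enter next. The gap from the HOMO of partner B to the LUMO of partner A at B3LYP-D3(BJ)/def2-SVP, 6.4 eV, is smaller than the gap from the HOMO of partner A to the LUMO of partner B at B3LYP-D3(BJ)/def2-SVP, 6.8 eV.

For the energetics, energies are given in enthalpy at M06-2X/def2-TZVP//B3LYP-D3(BJ)/def2-SVP in the gas phase and a barrier is counted from the complex of the two partners, unless something else is named. Bending each partner into its transition-state shape has a price, and the electronic distortion energy of partner A at B3LYP-D3(BJ)/def2-SVP in the gas phase, 17.8 kcal/mol, is larger than that of partner B, 8.8 kcal/mol. The 17.8 kcal/mol of electronic energy to distort partner A, the 8.8 kcal/mol of electronic energy to distort partner B and the electronic interaction energy of -14.4 kcal/mol between them add up to the barrier of 12.2 kcal/mol in electronic energy above the separated molecules at B3LYP-D3(BJ)/def2-SVP in the gas phase. The path closes with a reaction energy of -70.8 kcal/mol in enthalpy between the minima at the two ends of the path at M06-2X/def2-TZVP//B3LYP-D3(BJ)/def2-SVP in the gas phase. The climb comes out as a 21.6 kcal/mol barrier in enthalpy above the complex of the two partners at M06-2X/def2-TZVP//B3LYP-D3(BJ)/def2-SVP in the gas phase. The blind forecast of 15.0 kcal/mol for the barrier in enthalpy above the complex of the two partners at M06-2X/def2-TZVP//B3LYP-D3(BJ)/def2-SVP in the gas phase lies 6.6 kcal/mol under the calculated value.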